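Which groups sit at the reacting atoms? In `C[c:8]1[n:4][n:6][cH:5][n:11][n:9]1`, C8 carries a methyl group and C5 a hydrogen atom. Both stand in a six-membered ring of four nitrogen and two carbon atoms: C8 lies between N4 and N9, C5 between N6 and N11. In `CS[C:10](C)=[CH2:7]`, C10 carries a methyl group and a sulfur atom, and that sulfur atom bears a methyl group of its own. C7 is a methylene end, joined to C10 by a double bond. The whole step is drawn as `C[c:8]1[n:4][n:6][cH:5][n:11][n:9]1.CS[C:10](C)=[CH2:7]>>CS[C@:10]1(C)[C@@H:5]2[N:6]=[N:4][C@@:8](C)([N:9]=[N:11]2)[CH2:7]1`.

The step drawn here, read from left to right, is a Diels-Alder reaction of an azine with an alkene.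

Which bonds form between the two molecules? Two of them: C8-C7 forms and C5-C10 forms. The methylene end C7 is thus joined to the ring carbon with the methyl group, and C10, with its sulfur atom, to the ring carbon with the hydrogen atom.

What happens to the bonds already present? C7-C10 drops to a single bond. In the nitrogen ring, C8-N9, C8-N4, N11-C5 and N6-C5 each drop to a single bond, while N9-N11 and N4-N6 each rise to a double bond.

What is new in the product? `CS[C@@:10]1(C)[CH2:7][C@:8]2(C)[N:9]=[N:11][C@H:5]1[N:6]=[N:4]2` has a two-carbon bridge, C7 and C10, spanning the former ring from C8 to C5. C8 now bears its methyl group, N4, N9 and C7; C5 bears its hydrogen atom, N6, N11 and C10. C10 bears sulfur, its methyl group, C5 and C7, and C7 bears two hydrogen atoms, C8 and C10.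

Gas phase, electronic energies, barriers from the separated molecules; the geometries come from B3LYP-D3(BJ)/def2-SVP.

At M06-2X/def2-TZVP this step's barrier is 15.7 kcal/mol, at ωB97M-V/def2-TZVP 15.9 kcal/mol: a move by +0.2 kcal/mol.

Of its class 221 steps are computed alike: for them that move has a median of +0.3 kcal/mol, and eight of ten lie between -0.1 kcal/mol and +0.6 kcal/mol: this step lies inside that span.

A small median move, +0.3 kcal/mol: on a next step of this class computed alike allow for 0.4 kcal/mol around the barrier at M06-2X/def2-TZVP with the median added: so near the sum came to the barrier at ωB97M-V/def2-TZVP in eight of ten or more of these steps.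

For this step the sum is 16.0 kcal/mol and the barrier at ωB97M-V/def2-TZVP 15.9 kcal/mol: 0.1 kcal/mol apart, within the allowance.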